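The reaction as drawn for the trifluoromethyl member is `c1ccc([C:9]#[N+:5][CH2-:2])cc1.FC(F)(F)C[C:8]#[CH:6]>>FC(F)(F)C[C:8]1=[CH:6][CH2:2][N:5]=[C:9]1c1ccccc1`. C9 carries a phenyl ring and is bonded to N5, and N5 is bonded to C2, a methylene end. C6 is the terminal carbon of the triple bond and bears a hydrogen, while C8 bears a methylene. The new bonds are C2-C6 and C9-C8. The product holds a five-membered ring.

What differs between the two members? The group on that methylene. The trifluoromethyl member starts from `[CH:6]#[C:8]CC(F)(F)F` and the trifluoromethoxy member from `[CH:6]#[C:8]COC(F)(F)F`, and both meet `[CH2-][N+]#Cc1ccccc1`. The changed group stands on no reacting atom and next to none: the methylene lies between it and C8.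

What should such a remote change do? The forecaster reasoned that each group could act only through the saturated framework and not by conjugation with the triple bond. It thought that both would pull on the alkyne to nearly the same degree through the one saturated carbon. The forecaster expected the two barriers to come out about the same, with a gap too slight to call a preference.

The level is ωB97M-V/def2-TZVP//B3LYP-D3(BJ)/def2-SVP in the gas phase and the energies are given in electronic energy, unless something else is named; a barrier is counted from the separated molecules. The blind forecast that the two barriers would come out about the same does not hold: the barrier in electronic energy above the separated molecules at ωB97M-V/def2-TZVP//B3LYP-D3(BJ)/def2-SVP in the gas phase for the trifluoromethoxy member, 4.5 kcal/mol, is lower than that for the trifluoromethyl member, 6.8 kcal/mol. On the size of the gap, the blind forecast of 0.4 kcal/mol for the gap between the two barriers in electronic energy above the separated molecules at ωB97M-V/def2-TZVP//B3LYP-D3(BJ)/def2-SVP in the gas phase came out 1.9 kcal/mol too small.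

How far apart do the two barriers stand? In the calculation, the barrier in electronic energy above the separated molecules at ωB97M-V/def2-TZVP//B3LYP-D3(BJ)/def2-SVP in the gas phase of the trifluoromethoxy member lies 2.3 kcal/mol below that of the trifluoromethyl member.

What does each transition state look like? Bond orders are Wiberg bond orders in the IAO basis and charges are IAO charges, at B3LYP-D3(BJ)/def2-SVP. The transition state is early in both members.

Which bonds come into question? The changed group stands on the side of C8, and the new bond there is C9-C8. The other new bond, C2-C6, closes at the terminal carbon. Taking this pair in the trifluoromethyl member, C2-C6 and C9-C8 are about equally far along at the transition state of the trifluoromethyl member.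

How evenly do the two bonds change in each member? The synchronicity at the transition state of the trifluoromethoxy member, 0.87, is smaller than that at the transition state of the trifluoromethyl member, 0.93. Across the forming bonds and the reacting carbons, the two members are about the same in the mean share of their change in bond order that the two forming bonds have made, the charge on C9, the charge on C2, the charge on C8 and the charge on C6, all at the transition state.

Where does the step end? The reaction energy in electronic energy between the separate, relaxed molecules of the two sides at ωB97M-V/def2-TZVP//B3LYP-D3(BJ)/def2-SVP in the gas phase for the trifluoromethoxy member, -98.2 kcal/mol, is lower than that for the trifluoromethyl member, -95.8 kcal/mol.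

What do the barriers look like at the level used for the geometry? The barrier in electronic energy above the separated molecules at B3LYP-D3(BJ)/def2-SVP in the gas phase for the trifluoromethoxy member, 1.6 kcal/mol, is lower than that for the trifluoromethyl member, 4.2 kcal/mol.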